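Question: what is the barrier of the step `C[B:4](C)[CH2:9][C:3](c1cccc(Cl)c1)=[O:2]>>C[B:4](C)[O:2][C:3](c1cccc(Cl)c1)=[CH2:9]`, and how many different numbers can that word stand for?

Start with the drawn reactant. Boron B4 carries two methyl groups and is bonded to C9, a methylene carbon. C9 is bonded to the carbonyl carbon C3, and C3 carries O2 and a chlorophenyl ring with its chlorine meta to C3. In the product, B4 keeps both methyl groups but sits on O2, and C9 has become the methylene end of a carbon-carbon double bond. At boron, B4-O2 forms and B4-C9 breaks. Between the other atoms, C9-C3 rises to a double bond and C3-O2 drops to a single bond. As drawn, from left to right, this step is a 1,3-shift of boron from carbon to oxygen in an alpha-boryl ketone.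

Three questions are open. How high is the saddle point between these two structures? From which minimum is that height counted? What becomes of the number at other levels of theory and in other media?

For the energies that come now, unless something else is named, an energy here is an electronic energy at ωB97M-V/def2-TZVP on geometries from B3LYP-D3(BJ)/def2-SVP in the gas phase, and a barrier is counted from the reactant at its lowest located minimum. On this convention the step has an 8.9 kcal/mol barrier in electronic energy above the reactant at its lowest located minimum at ωB97M-V/def2-TZVP//B3LYP-D3(BJ)/def2-SVP in the gas phase.

The starting point comes next. The path itself begins at a minimum of its own, so the calculation offers two starting points. The same saddle point also has a 7.1 kcal/mol barrier in electronic energy above the minimum at the reactant end of the path at ωB97M-V/def2-TZVP//B3LYP-D3(BJ)/def2-SVP in the gas phase.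

Then comes the level of theory, with the structures left untouched. With the saddle point and the minima on both sides kept as optimised at B3LYP-D3(BJ)/def2-SVP, the barrier in electronic energy above the reactant at its lowest located minimum in the gas phase comes to 9.7 kcal/mol at B3LYP-D3(BJ)/def2-SVP, 8.3 kcal/mol at M06-2X/def2-TZVP, 10.3 kcal/mol at ωB97X-D/def2-SVP, 11.4 kcal/mol at ωB97X-D/def2-TZVP and 8.9 kcal/mol at ωB97M-V/def2-TZVP. The geometry's own level serves as the reference for three shifts. In the first comparison, in electronic energy in the gas phase, the change from B3LYP-D3(BJ)/def2-SVP to M06-2X/def2-TZVP//B3LYP-D3(BJ)/def2-SVP lowers the barrier, counted from the reactant at its lowest located minimum, by 1.4 kcal/mol. In the second, in electronic energy in the gas phase, the change from B3LYP-D3(BJ)/def2-SVP to ωB97X-D/def2-SVP//B3LYP-D3(BJ)/def2-SVP moves the barrier, counted from the reactant at its lowest located minimum, by 0.6 kcal/mol, which counts as about the same. In the third, in electronic energy in the gas phase, the change from B3LYP-D3(BJ)/def2-SVP to ωB97X-D/def2-TZVP//B3LYP-D3(BJ)/def2-SVP raises the barrier, counted from the reactant at its lowest located minimum, by 1.7 kcal/mol.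

The medium is the last thing varied, with two solvents, each in two continuum models. For the first solvent, going from the gas phase to a conductor-like polarizable continuum model of acetonitrile at B3LYP-D3(BJ)/def2-SVP, in electronic energy, raises the barrier, counted from the reactant at its lowest located minimum, by 1.2 kcal/mol. Its second model gives this result: going from the gas phase to the SMD (solvation model based on density) continuum model of acetonitrile at B3LYP-D3(BJ)/def2-SVP, in electronic energy, raises the barrier, counted from the reactant at its lowest located minimum, by 1.2 kcal/mol. For the second solvent, going from the gas phase to a conductor-like polarizable continuum model of toluene at B3LYP-D3(BJ)/def2-SVP, in electronic energy, moves the barrier, counted from the reactant at its lowest located minimum, by 0.7 kcal/mol, which counts as about the same. Its second model gives this result: going from the gas phase to the SMD (solvation model based on density) continuum model of toluene at B3LYP-D3(BJ)/def2-SVP, in electronic energy, moves the barrier, counted from the reactant at its lowest located minimum, by 0.7 kcal/mol, which counts as about the same.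

There remains the place where the step leads, with boron on O2. The calculation finds a -18.4 kcal/mol reaction energy in electronic energy between the minima at the two ends of the path at B3LYP-D3(BJ)/def2-SVP in the gas phase. The step has a -17.6 kcal/mol reaction energy in electronic energy between the minima at the two ends of the path at ωB97M-V/def2-TZVP//B3LYP-D3(BJ)/def2-SVP in the gas phase.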